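`CC(N)[CH2:2][NH:1][CH:6](C)[CH:3](C)C`

The secondary amine nitrogen N1 carries one hydrogen and stands between two carbons, C2 and C6, in the reaction `CC(N)[CH2:2][NH:1][CH:6](C)[CH:3](C)C>>C[C@@H](N)/[CH:2]=[NH+:1]\[CH-:6]C.C[CH2:3]C`. This step is classed by the bonds that change in it: a carbon-hydrogen bond forms, a carbon-carbon bond breaks, a carbon-hydrogen bond breaks and a carbon-nitrogen single bond becomes a double bond; the other members are steps that start from one molecule, taken from two public data sets and computed anew, that share this pattern. The sorting looks at the changing bonds and at which of them share an atom, at nothing beyond in the molecule; the members hold up to 10 non-hydrogen atoms. The reactant is a single open-chain diamine. C2 is a methylene carbon that bears H2 and one other hydrogen, and its carbon neighbour holds a primary amino group, a methyl group and one hydrogen. C6 is a methine carbon with a methyl group and one hydrogen. Its remaining neighbour, C3, is the central carbon of an isopropyl group and bears two methyl groups and one hydrogen. In the step, C6-C3 breaks, C2-H2 breaks and C3-H2 forms, and H2 passes from C2 to C3. At the saddle point the reacting atoms C2, H2, C3, C6 and N1 form a ring of five atoms. The step yields two molecules. One is propane, whose central carbon C3 now bears the former H2 in place of its bond to C6. In the other, C2-N1 rises to a double bond; N1 bears a formal positive charge and one hydrogen, C2 bears one hydrogen, and C6, with a methyl group and one hydrogen, bears a formal negative charge. The amino-bearing carbon on C2 is drawn with a defined configuration in this product, and the two formal charges leave the molecule neutral overall. Measured from the minimum at the reactant end of the path, the two barriers share one level, B3LYP-D3(BJ)/def2-SVP in the gas phase, which also gave geometries and harmonic frequencies; in this class one molecule passes through the saddle point. To the electronic barrier is added the change in zero-point energy, the energy that a molecule's vibrations keep even at absolute zero. -5.9 kcal/mol: that is the correction of this step, whose barrier is 75.3 kcal/mol in electronic energy and 69.4 kcal/mol with zero-point energy. Four in five of 69 counted steps of the class show a correction from -6.5 kcal/mol to -4.4 kcal/mol, median -5.8 kcal/mol; this step's correction lies inside that range. For a further step of the class: its electronic barrier less 5.8 kcal/mol, margin 1.4 kcal/mol: enough in at least four of five counted steps. Tried on this step: 75.3 kcal/mol with 5.8 kcal/mol taken off comes to 69.5 kcal/mol; the calculation gives 69.4 kcal/mol: 0.1 kcal/mol off, inside the margin. B3LYP-D3(BJ)/def2-SVP puts this step's electronic barrier too low: on the same geometries ωB97M-V/def2-TZVP gives 84.6 kcal/mol.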